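One diene, four aldehydes, one ring closure: what changes from member to member along with the height of the barrier?

Draw the pentafluorophenyl case first: `C[C:4]([CH:1]=[CH2:9])=[CH2:5].Fc1c(F)c(F)c(C[CH:7]=[O:6])c(F)c1F>>C[C:4]1=[CH:1][CH2:9][O:6][C@@H:7](Cc2c(F)c(F)c(F)c(F)c2F)[CH2:5]1`. The diene, `[CH2:9]=[CH:1][C:4](=[CH2:5])C`, is common to all four members. C5 and C9 are its two end carbons, C4 and C1 its two inner carbons, and the methyl group stands on C4. The aldehyde brings C7 and O6. Two bonds form: C5-C7 joins carbon to carbon at one end, and C9-O6 joins carbon to oxygen at the other. As drawn, C7-O6 drops to a single bond, C5-C4 and C1-C9 drop to single bonds, and C4-C1 rises to a double bond. The product is a six-membered ring that holds O6 and the new double bond. At the transition state the reacting atoms form a ring of six atoms in each of the four members, and they carry the same labels throughout.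

What varies lies outside that ring. C7 carries a methylene group in every aldehyde, and the change stands on that methylene. The aldehydes are `[O:6]=[CH:7]Cc1c(F)c(F)c(F)c(F)c1F` for the pentafluorophenyl member, `[O:6]=[CH:7]CF` for the fluoro member, `[O:6]=[CH:7]Cc1ccc(F)cc1` for the 4-fluorophenyl member and `[O:6]=[CH:7]Cc1ccc(Br)cc1` for the 4-bromophenyl member. In the fluoro member a fluorine is bonded straight to the methylene, one carbon away from C7. In the other three a benzene ring stands on the methylene. That ring has five fluorines in the pentafluorophenyl member, one fluorine para to the methylene in the 4-fluorophenyl member, and one bromine in that same place in the 4-bromophenyl member. As drawn, then, the last two make a pair, and the other two each stand alone.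

How high is the climb for each? Unless something else is named, barriers are counted from the separated molecules and given in electronic energy, in the gas phase, at ωB97M-V/def2-TZVP//B3LYP-D3(BJ)/def2-SVP. The members are compared by their exo transition states, and the endo ones are left out. Setting two members side by side, the barrier in electronic energy above the separated molecules at ωB97M-V/def2-TZVP//B3LYP-D3(BJ)/def2-SVP in the gas phase for the fluoro member, 23.1 kcal/mol, is lower than that for the pentafluorophenyl member, 25.8 kcal/mol. For the para-halogen pair, the barrier in electronic energy above the separated molecules at ωB97M-V/def2-TZVP//B3LYP-D3(BJ)/def2-SVP in the gas phase for the 4-fluorophenyl member, 24.2 kcal/mol, and that for the 4-bromophenyl member, 23.6 kcal/mol, are about the same. Across the four, the calculation gives a range of 2.7 kcal/mol between the lowest and the highest value of the barrier in electronic energy above the separated molecules at ωB97M-V/def2-TZVP//B3LYP-D3(BJ)/def2-SVP in the gas phase in the series.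

Next comes the energy of the whole ring closure. The first member comes out with a reaction energy of -28.2 kcal/mol in electronic energy between the separate, relaxed molecules of the two sides at ωB97M-V/def2-TZVP//B3LYP-D3(BJ)/def2-SVP in the gas phase for the pentafluorophenyl member. Beside it stands a reaction energy of -30.6 kcal/mol in electronic energy between the separate, relaxed molecules of the two sides at ωB97M-V/def2-TZVP//B3LYP-D3(BJ)/def2-SVP in the gas phase for the fluoro member. The para-halogen pair then brings a reaction energy of -29.0 kcal/mol in electronic energy between the separate, relaxed molecules of the two sides at ωB97M-V/def2-TZVP//B3LYP-D3(BJ)/def2-SVP in the gas phase for the 4-fluorophenyl member. Its partner has a reaction energy of -29.5 kcal/mol in electronic energy between the separate, relaxed molecules of the two sides at ωB97M-V/def2-TZVP//B3LYP-D3(BJ)/def2-SVP in the gas phase for the 4-bromophenyl member.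

Does the reaction energy go along with the barrier here?

Among the four members, in every pair that differs in both, the lower barrier in electronic energy above the separated molecules at ωB97M-V/def2-TZVP//B3LYP-D3(BJ)/def2-SVP in the gas phase goes with the lower reaction energy between the separate, relaxed molecules of the two sides; in one further pair the barrier differs though the reaction energy does not.

Now for the transition states themselves. The bond orders are of Wiberg's kind, in the IAO basis and the charges are IAO charges, at B3LYP-D3(BJ)/def2-SVP. How far have the two new bonds come? Taking the members in turn, the two forming bonds have made 39% of their change in bond order on average at the transition state of the pentafluorophenyl member, and the two forming bonds have made 39% of their change in bond order on average at the transition state of the fluoro member. Going on, the two forming bonds have made 40% of their change in bond order on average at the transition state of the 4-fluorophenyl member, and the two forming bonds have made 40% of their change in bond order on average at the transition state of the 4-bromophenyl member.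

Where on the path does each transition state lie? The transition state of the pentafluorophenyl member is early, and the transition state of the fluoro member is early. For the para-halogen pair, the transition state of the 4-fluorophenyl member is central, and the transition state of the 4-bromophenyl member is central.

Which of the two new bonds has come further in the fluoro, 4-fluorophenyl and 4-bromophenyl members? Here at the transition state of the fluoro member, C5-C7 is further along than C9-O6. In the para-halogen pair, at the transition state of the 4-fluorophenyl member, C9-O6 is less advanced than C5-C7, and C5-C7 is further along than C9-O6 at the transition state of the 4-bromophenyl member.

How evenly do the bonds change? The calculation finds a synchronicity of 0.82 at the transition state of the pentafluorophenyl member and a synchronicity of 0.78 at the transition state of the fluoro member. Beside these stand a synchronicity of 0.80 at the transition state of the 4-fluorophenyl member and a synchronicity of 0.80 at the transition state of the 4-bromophenyl member.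

A chemist looking at an aldehyde looks at its two carbonyl atoms, and the charges there are the remaining thing to ask about. What does the carbonyl carbon carry? The optimised structures have C7 with a charge of 0.17 e at the transition state of the pentafluorophenyl member and C7 with a charge of 0.16 e at the transition state of the fluoro member, then C7 with a charge of 0.17 e at the transition state of the 4-fluorophenyl member and C7 with a charge of 0.17 e at the transition state of the 4-bromophenyl member. And the carbonyl oxygen? Here the structures have O6 with a charge of -0.45 e at the transition state of the pentafluorophenyl member and O6 with a charge of -0.47 e at the transition state of the fluoro member, then O6 with a charge of -0.46 e at the transition state of the 4-fluorophenyl member and O6 with a charge of -0.46 e at the transition state of the 4-bromophenyl member.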